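Two small molecules meet here, and the groups on their reacting atoms can be read straight off the drawings. In `Cl[C:3]#[N+:5][N-:7]c1ccccc1` a chlorine atom sits on C3 and a phenyl ring on N7, with N5 between them. C3 and N7 are the two ends of a three-atom chain; N5 carries the formal positive charge and N7 the formal negative one. In `CCO[C:2]#[CH:1]` an ethoxy group sits on C2 through its oxygen, and C1 at the other end of the triple bond carries a hydrogen. Each end of the chain must find one end of the triple bond, and the product holds a five-membered ring.

Two pairings are open. The path named substituted carbon at carbon is drawn as `Cl[C:3]#[N+:5][N-:7]c1ccccc1.CCO[C:2]#[CH:1]>>CCO[c:2]1[c:3](Cl)[n:5][n:7](-c2ccccc2)[cH:1]1`: C3-C2 and N7-C1 form, the ethoxy-bearing carbon joins the chlorine-bearing carbon, and the product is `CCOc1cn(-c2ccccc2)nc1Cl`. The path named substituted carbon at nitrogen is drawn as `Cl[C:3]#[N+:5][N-:7]c1ccccc1.CCO[C:2]#[CH:1]>>CCO[c:2]1[n:7](-c2ccccc2)[n:5][c:3](Cl)[cH:1]1`: C3-C1 and N7-C2 form, the ethoxy-bearing carbon joins the phenyl-bearing nitrogen, and the product is `CCOc1cc(Cl)nn1-c1ccccc1`. The reacting atoms are the same on both paths; what differs is which end meets which.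

A blind forecast started from these drawings alone. The forecaster reasoned that the oxygen would push electron density onto C1, leaving C1 as the nucleophilic end of the triple bond. The forecaster expected the empty orbital of the chlorine-bearing molecule to have its larger lobe on C3. It reasoned that the chlorine would make C3 still more electrophilic, and that N7 would be the more nucleophilic end. Matching the largest lobes should pair C3 with C1 and N7 with C2. The forecaster thought that the opposite pairing would set a nucleophilic carbon on a nucleophilic nitrogen, a mismatch that should raise its barrier. The forecaster expected that the substituted carbon at nitrogen path would have the lower barrier. The forecaster guessed a definite size for the gap between the two barriers.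

The setting, unless another is named: electronic energy, ωB97M-V/def2-TZVP//B3LYP-D3(BJ)/def2-SVP, the gas phase, with a barrier measured from the separated molecules. On the two barriers, the blind forecast that the substituted carbon at nitrogen path would have the lower barrier holds: the barrier in electronic energy above the separated molecules at ωB97M-V/def2-TZVP//B3LYP-D3(BJ)/def2-SVP in the gas phase on the substituted carbon at carbon path, 5.9 kcal/mol, is higher than that on the substituted carbon at nitrogen path, 4.8 kcal/mol. The blind forecast of 3.5 kcal/mol for the gap by which the substituted carbon at nitrogen path would lie below the other, both barriers taken in electronic energy above the separated molecules at ωB97M-V/def2-TZVP//B3LYP-D3(BJ)/def2-SVP in the gas phase, came out 2.4 kcal/mol too large.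

What do the two saddle points look like? At each one the reacting atoms form a ring of five atoms. The optimised structures have 2.33 Å for C3-C2 and 2.61 Å for N7-C1 at the transition state of the substituted carbon at carbon path, and they have 2.41 Å for C3-C1 and 2.55 Å for N7-C2 at the transition state of the substituted carbon at nitrogen path. The same question can be put in terms of bonding. Bond orders are Wiberg bond orders in the IAO basis, at B3LYP-D3(BJ)/def2-SVP. C3-C2 stands at 15% of its change in bond order at the transition state of the substituted carbon at carbon path, and N7-C1 stands at 11% of its change in bond order. At the transition state of the substituted carbon at carbon path, C3-C2 and N7-C1 are about equally far along. Turning to the rival pairing, C3-C1 stands at 14% of its change in bond order at the transition state of the substituted carbon at nitrogen path, and N7-C2 stands at 9% of its change in bond order. At the transition state of the substituted carbon at nitrogen path, C3-C1 and N7-C2 are about equally far along.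

With both saddle points described, the two paths can be set side by side. The substituted carbon at nitrogen path is favoured over the substituted carbon at carbon path, of the paths computed. In the calculation, the barrier in electronic energy above the separated molecules at ωB97M-V/def2-TZVP//B3LYP-D3(BJ)/def2-SVP in the gas phase of the substituted carbon at nitrogen path lies 1.1 kcal/mol below that of the substituted carbon at carbon path. As for position along the path, the transition state is early in both paths. Beyond the saddle points come the two products drawn above: the reaction energy in electronic energy between the separate, relaxed molecules of the two sides at ωB97M-V/def2-TZVP//B3LYP-D3(BJ)/def2-SVP in the gas phase on the substituted carbon at carbon path, -119.9 kcal/mol, is higher than that on the substituted carbon at nitrogen path, -124.5 kcal/mol. One further pair of barriers remains: the barrier in electronic energy above the separated molecules at B3LYP-D3(BJ)/def2-SVP in the gas phase on the substituted carbon at nitrogen path, 0.4 kcal/mol, is lower than that on the substituted carbon at carbon path, 2.7 kcal/mol.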